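A: On seeing `C[C:5](=O)[N:3](C)/[C:7](C)=[N:1]/c1ccc(Cl)cc1>>C[C:5](=O)[N:1](c1ccc(Cl)cc1)/[C:7](C)=[N:3]/C`, the forecaster pictured C5 shared between the two nitrogens. As drawn, from left to right, this step is a 1,3-shift of an acyl group between the two nitrogens of an amidine.

B: What does the drawing alone give?

A: In the reactant C5 is bonded to N3, which also bears a methyl group. C7 joins N3 to N1, and N1 bears the chlorophenyl ring. C5-N1 forms, C5-N3 breaks, N3-C7 rises to a double bond and C7-N1 drops to a single bond.

B: What cost did the forecaster see in that?

A: The forecaster judged the cyclic arrangement to be costly. It expected the amidine to twist on the way. It also expected the amide conjugation between C5 and N3 to be given up. The barrier should lie above a conformational change and below a full bond homolysis.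

B: And the two partial bonds?

A: The forecaster argued that the chlorophenyl group would weaken N1 as a nucleophile. It expected N3 to hold on to C5 as a good donor. The two partial bonds should be of comparable length, with C5-N1 slightly the longer.

B: Where would that place the transition state along the path?

A: The forecaster assumed an exchange close to thermoneutral. It reasoned that the aryl group would conjugate about as well on N1 whether that was the imine or the amide nitrogen. Nothing should pull the transition state toward either side, and a central position should result.

B: Start with the height, then.

A: First the convention: unless something else is named, an energy here is an electronic energy at ωB97M-V/def2-TZVP on geometries from B3LYP-D3(BJ)/def2-SVP in the gas phase, and a barrier is counted from the reactant at its lowest located minimum. For this step the calculation arrives at a barrier in electronic energy above the reactant at its lowest located minimum at ωB97M-V/def2-TZVP//B3LYP-D3(BJ)/def2-SVP in the gas phase that comes to 32.9 kcal/mol. The blind forecast of 31.0 kcal/mol for the barrier in electronic energy above the reactant at its lowest located minimum at ωB97M-V/def2-TZVP//B3LYP-D3(BJ)/def2-SVP in the gas phase was 1.9 kcal/mol too low, which counts as a hit.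

B: Now the bond that breaks.

A: C5-N3 goes from C5-N3 at 1.42 Å at the reactant end of the path to C5-N3 at 1.76 Å at the transition state. The forecast of 1.90 Å for C5-N3 was 0.14 Å too long, which counts as a hit.

B: And the bond that forms?

A: The optimised structure shows C5-N1 at 1.75 Å, on the way to C5-N1 at 1.41 Å at the product end of the path. The blind forecast of 1.95 Å for C5-N1 at the transition state was 0.20 Å too long.

B: What do the charges on the nitrogens do?

A: One note on terms: the charges are IAO charges and the bond orders are of Wiberg's kind, in the IAO basis, at B3LYP-D3(BJ)/def2-SVP. N1 carries -0.31 e on N1 at the reactant end of the path and -0.24 e on N1 at the transition state. N3 carries -0.17 e on N3 at the reactant end of the path and -0.23 e on N3 at the transition state.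

B: How far have the bonds come at the saddle point?

A: Around C5 the transition state has a bond order of 0.55 for C5-N1 and a bond order of 0.54 for C5-N3. Within the amidine it has a bond order of 1.48 for N3-C7 and a bond order of 1.34 for C7-N1. C5-N1 has made 50% of its change in bond order, and C5-N3 has made 51% of its change in bond order. The step has a synchronicity of 0.99 at the transition state. The blind forecast that the transition state would be central holds: the transition state is central.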